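How far does the barrier of this step depend on the level of theory?

Let's begin with the two molecules as drawn, since they tell us what has to happen. In `CC/[CH:9]=[N+:3](/C)[O-:6]`, C9 carries an ethyl group and a hydrogen and is double-bonded to N3. N3 carries a formal positive charge and a methyl group, and O6 is the negatively charged oxygen on N3. In `C[C:5](C)=[CH:1]C(F)F`, the double bond joins C5 and C1. C5 carries two methyl groups, while C1 carries a hydrogen and a difluoromethyl group.

The product is `CC[C@@H:9]1[N:3](C)[O:6][C:5](C)(C)[C@@H:1]1C(F)F`. Walk around its ring: C9 to N3, N3 to O6, O6 to C5, C5 to C1, and C1 back to C9. The ethyl group is still on C9, the difluoromethyl group on C1, and both methyl groups on C5.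

So two bonds form: C9-C1 forms and O6-C5 forms. In the same step, C9-N3 drops to a single bond and C1-C5 drops to a single bond.

The step drawn here, read from left to right, is a 1,3-dipolar cycloaddition of a nitrone to an alkene.

Now to your question. The saddle point, an exo transition state, and the minima on both sides were optimised at B3LYP-D3(BJ)/def2-SVP. The levels B3LYP-D3(BJ)/def2-TZVP and PBE0-D3(BJ)/def2-SVP are single points on those geometries. What does each of them do to the barrier, and how high is the barrier at each level?

For the energies, the setting, unless another is named: electronic energy, B3LYP-D3(BJ)/def2-SVP, the gas phase, with a barrier measured from the separated molecules.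

Take the change of basis set first: in electronic energy in the gas phase, the change from B3LYP-D3(BJ)/def2-SVP to B3LYP-D3(BJ)/def2-TZVP//B3LYP-D3(BJ)/def2-SVP raises the barrier, counted from the separated molecules, by 7.3 kcal/mol. Next comes the change of functional: in electronic energy in the gas phase, the change from B3LYP-D3(BJ)/def2-SVP to PBE0-D3(BJ)/def2-SVP//B3LYP-D3(BJ)/def2-SVP moves the barrier, counted from the separated molecules, by 0.4 kcal/mol: the two values count as about the same.

And the barriers themselves, in that same order of levels? Keeping the structures of the saddle point and of the minima on both sides as B3LYP-D3(BJ)/def2-SVP gave them, the barrier in electronic energy above the separated molecules in the gas phase is 7.4 kcal/mol at B3LYP-D3(BJ)/def2-SVP, 14.7 kcal/mol at B3LYP-D3(BJ)/def2-TZVP and 7.0 kcal/mol at PBE0-D3(BJ)/def2-SVP.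

You may also ask about the energy of the whole step, from the two starting molecules to the product. The geometry's own level puts it at a reaction energy of -31.0 kcal/mol between the separate, relaxed molecules of the two sides, in electronic energy at B3LYP-D3(BJ)/def2-SVP in the gas phase. Next comes a reaction energy of -20.8 kcal/mol between the separate, relaxed molecules of the two sides, in electronic energy at B3LYP-D3(BJ)/def2-TZVP//B3LYP-D3(BJ)/def2-SVP in the gas phase. The third entry is a reaction energy of -37.5 kcal/mol between the separate, relaxed molecules of the two sides, in electronic energy at PBE0-D3(BJ)/def2-SVP//B3LYP-D3(BJ)/def2-SVP in the gas phase. Outside that comparison, ωB97M-V/def2-TZVP, which benchmarks usually find more accurate, gives this step a barrier of 13.6 kcal/mol and a reaction energy of -33.8 kcal/mol on the same geometries.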